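Both rings are drawn with the same five atoms: the propyl member is `CCC[C:8]1=[C:5](C#N)[C:10](=[O:1])[C:9](=[O:4])[O:6]1` and the tert-butoxy member is `CC(C)(C)O[C:8]1=[C:5](C#N)[C:10](=[O:1])[C:9](=[O:4])[O:6]1`. O6 sits between C8 and C9. C5 carries the cyano group, and C10 and C9 each carry a carbonyl oxygen, O1 and O4. The one thing that differs is the group on C8, a propyl chain in one member and a tert-butoxy group, joined through its oxygen, in the other. The step as drawn is `CCC[C:8]1=[C:5](C#N)[C:10](=[O:1])[C:9](=[O:4])[O:6]1>>CCC[C:8]([C:5](C#N)=[C:10]=[O:1])=[O:6].[C-:9]#[O+:4]`. O6-C9 and C9-C10 break, and C9 leaves with O4 as carbon monoxide. What stays behind opens to a chain with a ketene at C5 and C10 and a carbonyl at C8, and the tert-butoxy member gives `CC(C)(C)O[C:8](=[O:6])[C:5](=[C:10]=[O:1])C#N` in the same way. The changed group therefore sits on an atom that gains and loses no neighbour, directly bonded to O6, which loses its bond to C9.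

From the structures the forecaster reasoned that the tert-butoxy oxygen would be conjugated with the double bond between C8 and C5. It reasoned that the cyano group and the C10 ketone would pull on this donor, and that the closed ring would be stabilised more than a propyl chain could manage. The forecaster thought that this conjugation would be dismantled at the transition state, and that the ester-type carbonyl growing at C8 would repay only part of it by then. The forecaster concluded that the tert-butoxy reactant would be lowered more than its transition state, which would give that member the higher barrier. The propyl member should then lose less conjugation and should have the lower barrier. The forecaster also judged how wide the gap between the two barriers should be.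

Here the level is ωB97M-V/def2-TZVP//B3LYP-D3(BJ)/def2-SVP in the gas phase, energies are told in electronic energy and a barrier is measured from the reactant at its lowest located minimum, save where something else is named. The blind forecast that the propyl member would have the lower barrier does not hold: the barrier in electronic energy above the reactant at its lowest located minimum at ωB97M-V/def2-TZVP//B3LYP-D3(BJ)/def2-SVP in the gas phase for the tert-butoxy member, 18.7 kcal/mol, is lower than that for the propyl member, 27.0 kcal/mol. As for the width of the gap, the blind forecast of 3.0 kcal/mol for the gap by which the propyl member would lie below the other, both barriers taken in electronic energy above the reactant at its lowest located minimum at ωB97M-V/def2-TZVP//B3LYP-D3(BJ)/def2-SVP in the gas phase, came out 11.3 kcal/mol too large. From one member to the other, the barrier in electronic energy above the reactant at its lowest located minimum at ωB97M-V/def2-TZVP//B3LYP-D3(BJ)/def2-SVP in the gas phase of the tert-butoxy member lies 8.3 kcal/mol below that of the propyl member.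

Now the two transition states, one bond at a time. O6 is the ring atom bonded to C8, and the next bond to ask about is O6-C9. For how far a bond has gone, by bond order is meant the Wiberg bond order in the IAO basis, at B3LYP-D3(BJ)/def2-SVP. On the breaking O6-C9 bond, the share of its change in bond order that O6-C9 has made at the transition state of the propyl member, 82%, and that at the transition state of the tert-butoxy member, 80%, are about the same. The optimised structures have O6-C9 at 2.18 Å at the transition state of the propyl member and O6-C9 at 2.15 Å at the transition state of the tert-butoxy member. Within the tert-butoxy member, O6-C9 is further along than C9-C10 at the transition state of the tert-butoxy member.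

Then comes the other bond to the leaving carbon. For C9-C10, the bond that ties C9 to the ketene carbon C10, the share of its change in bond order that C9-C10 has made at the transition state of the tert-butoxy member, 59%, is smaller than that at the transition state of the propyl member, 68%. In distance, C9-C10 at the transition state of the tert-butoxy member, 2.07 Å, is shorter than that bond at the transition state of the propyl member, 2.18 Å. Along the path as a whole, the transition state is late in both members. For the separated products, the reaction energy in electronic energy between the separate, relaxed molecules of the two sides at ωB97M-V/def2-TZVP//B3LYP-D3(BJ)/def2-SVP in the gas phase for the propyl member, 15.4 kcal/mol, is higher than that for the tert-butoxy member, 6.7 kcal/mol. With the barriers taken from the geometry calculation alone, the barrier in electronic energy above the reactant at its lowest located minimum at B3LYP-D3(BJ)/def2-SVP in the gas phase for the propyl member, 28.5 kcal/mol, is higher than that for the tert-butoxy member, 20.2 kcal/mol.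

Which way does the barrier go with the C9-C10 distance at the transition state in this pair?

In this pair the lower barrier in electronic energy above the reactant at its lowest located minimum at ωB97M-V/def2-TZVP//B3LYP-D3(BJ)/def2-SVP in the gas phase goes with the shorter C9-C10 distance at the transition state.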